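`CC(=O)O/[CH:1]=[CH:8]/[CH:6]=[CH2:5].O=C/[CH:9]=[CH:2]/Cl`

Eight dienes that differ in one group add to the same chlorinated aldehyde: how high are their barriers, and which other quantity changes from member to member along with the barrier?

The position that varies is the group on C1, an end carbon of the diene, and eight groups are tried there: acetoxy, methoxy, trifluoromethyl, ethyl, cyclopropyl, methoxymethyl, 2-furyl and methyl. The acetoxy member shows the common reaction: `CC(=O)O/[CH:1]=[CH:8]/[CH:6]=[CH2:5].O=C/[CH:9]=[CH:2]/Cl>>CC(=O)O[C@H:1]1[CH:8]=[CH:6][CH2:5][C@H:2](Cl)[C@H:9]1C=O`. Its diene is `C=C/C=C/OC(C)=O`, and the partner in every member is `O=C/[CH:9]=[CH:2]/Cl`, with chlorine on C2 and the aldehyde group on C9.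

All members share one set of bond changes. The drawn diene has its double bonds at C8-C1 and C5-C6, joined through C6-C8, and the partner has its double bond at C2-C9. Two bonds form, C5-C2 and C1-C9. C6-C8 rises to a double bond, while C8-C1, C5-C6 and C2-C9 each drop to a single bond. The reacting atoms C1, C8, C6, C5, C2 and C9 form a ring of six atoms at the transition state. In the drawn product, C9 stands between C1 and C2, so the aldehyde group sits next to both the chlorine and the varied group.

What differs sits directly on C1, one atom of the new bond C1-C9, and three bonds along the diene from C5. C5 and C2 carry the same substituents in every member. By the atom attached to C1, the members fall into three groups. Acetoxy and methoxy attach through oxygen. Methyl, ethyl, cyclopropyl, methoxymethyl and trifluoromethyl attach through a carbon with four single bonds: in cyclopropyl that carbon belongs to a three-membered ring, in methoxymethyl it bears the ether oxygen, and in trifluoromethyl it bears three fluorines. The 2-furyl group attaches through a carbon of a five-membered ring that contains oxygen.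

Three things are open. How high is the barrier for each group? Does the reaction energy change from member to member along with it? And how do the two forming bonds, C5-C2 and C1-C9, compare in length and in how evenly they change?

The barriers come next, and for these energies are given in electronic energy at ωB97M-V/def2-TZVP//B3LYP-D3(BJ)/def2-SVP in the gas phase, unless something else is named, and a barrier is counted from the separated molecules. Start with the two groups that put oxygen on C1. The barrier in electronic energy above the separated molecules at ωB97M-V/def2-TZVP//B3LYP-D3(BJ)/def2-SVP in the gas phase for the acetoxy member, 15.6 kcal/mol, and that for the methoxy member, 15.4 kcal/mol, are about the same. Now set two of the groups attached through carbon side by side. The barrier in electronic energy above the separated molecules at ωB97M-V/def2-TZVP//B3LYP-D3(BJ)/def2-SVP in the gas phase for the cyclopropyl member, 15.7 kcal/mol, and that for the methoxymethyl member, 15.8 kcal/mol, are about the same. The ring carbon of the 2-furyl group can stand beside the methyl group. The barrier in electronic energy above the separated molecules at ωB97M-V/def2-TZVP//B3LYP-D3(BJ)/def2-SVP in the gas phase for the 2-furyl member, 16.5 kcal/mol, and that for the methyl member, 16.7 kcal/mol, are about the same. That leaves the ethyl group and the trifluoromethyl group. The barrier in electronic energy above the separated molecules at ωB97M-V/def2-TZVP//B3LYP-D3(BJ)/def2-SVP in the gas phase for the ethyl member, 16.4 kcal/mol, is lower than that for the trifluoromethyl member, 17.7 kcal/mol. The eight members cover a range of 2.3 kcal/mol between the lowest and the highest value of the barrier in electronic energy above the separated molecules at ωB97M-V/def2-TZVP//B3LYP-D3(BJ)/def2-SVP in the gas phase in the series.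

Now one other quantity at a time, beginning with the reaction energy: how does it run from member to member? In rising order of the reaction energy in electronic energy between the separate, relaxed molecules of the two sides at ωB97M-V/def2-TZVP//B3LYP-D3(BJ)/def2-SVP in the gas phase: the methoxymethyl member, -46.5 kcal/mol, and the trifluoromethyl member, -46.1 kcal/mol, and the acetoxy member, -45.9 kcal/mol, about the same; the cyclopropyl member, -44.4 kcal/mol, and the ethyl member, -44.2 kcal/mol, and the methyl member, -44.0 kcal/mol, about the same; the 2-furyl member, -42.1 kcal/mol, and the methoxy member, -41.6 kcal/mol, about the same. Set against the barriers, this quantity gets a plain verdict. Across the series the barrier in electronic energy above the separated molecules at ωB97M-V/def2-TZVP//B3LYP-D3(BJ)/def2-SVP in the gas phase shows no usable straight-line relation with the reaction energy in electronic energy between the separate, relaxed molecules of the two sides at ωB97M-V/def2-TZVP//B3LYP-D3(BJ)/def2-SVP in the gas phase.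

The next quantity is the geometry of the transition state, and the place to begin is the bond that has the varied position at one end. How long is C1-C9 in each member? In rising order of the length of C1-C9 at the transition state: the trifluoromethyl member, 2.44 Å, and the methoxymethyl member, 2.45 Å, about the same; the ethyl member, 2.52 Å, and the acetoxy member, 2.54 Å, and the methyl member, 2.54 Å, about the same; the cyclopropyl member, 2.60 Å; the 2-furyl member, 2.66 Å, and the methoxy member, 2.67 Å, about the same. Two members give a view of the other forming bond, C5-C2: the optimised structures have a C5-C2 distance of 2.02 Å at the transition state of the methoxy member and a C5-C2 distance of 2.09 Å at the transition state of the methoxymethyl member.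

Bond orders carry the question on from distances, and the bond orders are of Wiberg's kind, in the IAO basis, at B3LYP-D3(BJ)/def2-SVP. Which of the two new bonds has come further? Take one member with oxygen on C1 and one with three fluorines on the attached carbon. At the transition state of the methoxy member, C1-C9 is less advanced than C5-C2, and at the transition state of the trifluoromethyl member, C5-C2 is further along than C1-C9.

How evenly do the two new bonds change within each group of structures? With oxygen on C1, the calculation has a synchronicity of 0.48 at the transition state of the methoxy member and a synchronicity of 0.60 at the transition state of the acetoxy member. Among the groups attached through a carbon with four single bonds, the computed structures show a synchronicity of 0.63 at the transition state of the methyl member and a synchronicity of 0.64 at the transition state of the ethyl member. The same kind of attachment carries a synchronicity of 0.57 at the transition state of the cyclopropyl member, a synchronicity of 0.71 at the transition state of the trifluoromethyl member and a synchronicity of 0.71 at the transition state of the methoxymethyl member. Through the ring carbon of the 2-furyl group comes a synchronicity of 0.50 at the transition state of the 2-furyl member.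

How much of the bond change is complete at the saddle point? The two forming bonds have made 32% of their change in bond order on average at the transition state of the methoxy member, and the two forming bonds have made 35% of their change in bond order on average at the transition state of the trifluoromethyl member. Where on the path does the saddle point lie? The transition state is early in all eight members.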